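Let us start with what the drawing gives us: `Cl/[CH:6]=[CH:5]/[CH:1]=[CH2:7].O=C1OCC[C:4]1=[CH2:8]>>O=C1OCC[C@:4]12[CH2:7][CH:1]=[CH:5][C@H:6](Cl)[CH2:8]2`. On the left stands a chain of four carbons, C7, C1, C5 and C6, carrying two double bonds. The chlorine sits on the end carbon C6, and C7 is a plain methylene end. The partner holds a five-membered ring with an ester group in it. C4 is the ring carbon right next to the carbonyl group, and its double bond runs out of the ring to the methylene carbon C8. Two bonds form, C7-C4 and C6-C8, so a new six-membered ring closes, and C4 ends up shared by both rings. C1-C5 rises to a double bond, while C7-C1, C5-C6 and C4-C8 each drop to a single bond.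

The step drawn here, read from left to right, is a Diels-Alder reaction.

The calculation optimises the saddle point and the minima on both sides at B3LYP-D3(BJ)/def2-SVP in the gas phase. At the saddle point the reacting atoms form a ring of six atoms, in the endo shape. Every other level we take up today is a single point on those geometries. So what does it cost to reach this saddle point, what does the whole step yield, and how far do those numbers differ from level to level?

Unless the sentence names something else, read every energy as electronic energy at B3LYP-D3(BJ)/def2-SVP in the gas phase and every barrier as measured from the separated molecules.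

We begin with the level of the geometry, which gives an 11.9 kcal/mol barrier in electronic energy above the separated molecules at B3LYP-D3(BJ)/def2-SVP in the gas phase. The step as a whole comes with a -46.1 kcal/mol reaction energy in electronic energy between the separate, relaxed molecules of the two sides at B3LYP-D3(BJ)/def2-SVP in the gas phase.

Now we hold the functional and change the basis set, which brings us to B3LYP-D3(BJ)/def2-TZVP. On those geometries we get a 16.0 kcal/mol barrier in electronic energy above the separated molecules at B3LYP-D3(BJ)/def2-TZVP//B3LYP-D3(BJ)/def2-SVP in the gas phase. For the two sides of the step, we get a -38.8 kcal/mol reaction energy in electronic energy between the separate, relaxed molecules of the two sides at B3LYP-D3(BJ)/def2-TZVP//B3LYP-D3(BJ)/def2-SVP in the gas phase. In electronic energy in the gas phase, the change from B3LYP-D3(BJ)/def2-SVP to B3LYP-D3(BJ)/def2-TZVP//B3LYP-D3(BJ)/def2-SVP raises the barrier, counted from the separated molecules, by 4.1 kcal/mol.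

With that basis set in place, we turn to another functional, PBE0-D3(BJ)/def2-TZVP. Here we find a 13.5 kcal/mol barrier in electronic energy above the separated molecules at PBE0-D3(BJ)/def2-TZVP//B3LYP-D3(BJ)/def2-SVP in the gas phase. The two sides are separated by a -49.5 kcal/mol reaction energy in electronic energy between the separate, relaxed molecules of the two sides at PBE0-D3(BJ)/def2-TZVP//B3LYP-D3(BJ)/def2-SVP in the gas phase. In electronic energy in the gas phase, the change from B3LYP-D3(BJ)/def2-SVP to PBE0-D3(BJ)/def2-TZVP//B3LYP-D3(BJ)/def2-SVP raises the barrier, counted from the separated molecules, by 1.6 kcal/mol.

Two levels remain, and they share a basis set. What does M06-2X/6-311+G(d,p) say? On the same geometries it comes out as a 15.4 kcal/mol barrier in electronic energy above the separated molecules at M06-2X/6-311+G(d,p)//B3LYP-D3(BJ)/def2-SVP in the gas phase. Beside that stands a -49.3 kcal/mol reaction energy in electronic energy between the separate, relaxed molecules of the two sides at M06-2X/6-311+G(d,p)//B3LYP-D3(BJ)/def2-SVP in the gas phase. In electronic energy in the gas phase, the change from B3LYP-D3(BJ)/def2-SVP to M06-2X/6-311+G(d,p)//B3LYP-D3(BJ)/def2-SVP raises the barrier, counted from the separated molecules, by 3.5 kcal/mol.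

That leaves ωB97X-D/6-311+G(d,p). On the same geometries we have an 18.0 kcal/mol barrier in electronic energy above the separated molecules at ωB97X-D/6-311+G(d,p)//B3LYP-D3(BJ)/def2-SVP in the gas phase. For the step as a whole we write down a -49.8 kcal/mol reaction energy in electronic energy between the separate, relaxed molecules of the two sides at ωB97X-D/6-311+G(d,p)//B3LYP-D3(BJ)/def2-SVP in the gas phase. In electronic energy in the gas phase, the change from B3LYP-D3(BJ)/def2-SVP to ωB97X-D/6-311+G(d,p)//B3LYP-D3(BJ)/def2-SVP raises the barrier, counted from the separated molecules, by 6.1 kcal/mol.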